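`CC(C)[C@H]1[C@H](C)[C@H:7]2[CH:8]=[CH:3][C@@H:5]1[C:6](=O)[O:4]2>>O=[C:6]=[O:4].CC(C)[C@H]1[C@H](C)[CH:7]=[CH:8][CH:3]=[CH:5]1`

`CC(=O)OC[C@@H]1[C@@H](C)[C@@H:7]2[CH:8]=[CH:3][C@H:5]1[C:6](=O)[O:4]2>>O=[C:6]=[O:4].CC(=O)OC[C@@H]1[C@@H](C)[CH:7]=[CH:8][CH:3]=[CH:5]1`

The pair shown is made of two reactions of a single class: each time, from left to right as drawn, a retro-Diels-Alder loss of carbon dioxide from the bicyclic adduct of a 2-pyrone and an alkene.

The isopropyl member and the acetoxymethyl member share the same skeleton: a six-membered carbon ring, bridged across the ring and carrying a methyl group. Each left-hand side is one bicyclic molecule. In it, a bridge of the carbonyl carbon C6 and the ring oxygen O4 joins C5 to C7, with C6 bonded to C5 and O4 bonded to C7. On the far side of the ring, C8 and C3 carry the double bond, and the methyl group sits on the ring carbon bonded to C7.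

Each right-hand side holds two molecules. One is carbon dioxide, made up of C6, O4 and the carbonyl oxygen. The other is the carbon ring alone, now a diene.

Two bonds break, the same two in both members: C5-C6 and C7-O4. C5-C3 and C8-C7 each rise to a double bond, C3-C8 drops to a single bond, and O4-C6 rises to a double bond.

The one changed group sits on the ring carbon bonded to C5. It is an isopropyl group in the isopropyl member, and in the acetoxymethyl member an acetoxymethyl group attached through its methylene carbon. On both sides of both reactions, that ring carbon stands next to C5, and none of its own bonds changes.

Reactants and products keep the structures optimised at B3LYP-D3(BJ)/def2-SVP, where their harmonic frequencies are computed as well; what is compared throughout is the reaction energy at B3LYP-D3(BJ)/def2-SVP in the gas phase; right-hand side less left-hand side, taken between the separate, relaxed molecules of the two sides: that is either member's reaction energy; lower means further towards the negative; at 1.0 kcal/mol or less apart, two reaction energies are too close to call; each free energy is that of ideal gases at 1 atm and 298.15 K; one molecule ends as two in both reactions: translation and rotation are gained at the cost of vibration, a gain of entropy that the free energy counts and the electronic energy does not.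

Taken in electronic energy, the reaction energy is -1.9 kcal/mol in the isopropyl member's case and -2.6 kcal/mol in the acetoxymethyl member's; the two differ by 0.7 kcal/mol: too close to call.

The isopropyl member's reaction energy in free energy amounts to -17.1 kcal/mol, the acetoxymethyl member's to -18.4 kcal/mol; the acetoxymethyl member's reaction energy is the lower of the two, by 1.3 kcal/mol.

Subtracting the isopropyl member's reaction energy from the acetoxymethyl member's gives the energy of a formal exchange: the acetoxymethyl member's reaction forwards, the isopropyl member's backwards.

From electronic energy to free energy, -15.2 kcal/mol is the shift of the isopropyl member's reaction energy and -15.8 kcal/mol that of the acetoxymethyl member's; with its sign, the difference is -0.7 kcal/mol before and -1.3 kcal/mol after the change, 0.6 kcal/mol apart.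

From 109 reactions of this class 107 pairs were formed and counted: signs aside, the median is 15.3 kcal/mol for a reaction energy's shift and 0.3 kcal/mol for a difference's change, and 0.8 kcal/mol bounds the change in eight pairs out of ten; for the 50 pairs that can be ranked in electronic energy, the ranking in free energy is the same in 47, reversed in none and too close to call in 3; this pair was itself counted for the class.

On a further pair from this class, estimate the difference in free energy by the one in electronic energy; eight times out of ten the two lie within 0.8 kcal/mol; the ranking is kept in 47 of 50 ranked pairs; a difference changes by 0.3 kcal/mol in the median, a reaction energy on its own shifts by 15.3 kcal/mol: at least twice as much; the accuracy of the harmonic treatment is not what these counts test.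

In this pair the difference changes by 0.6 kcal/mol, within the rule's 0.8 kcal/mol; no ranking can be given in electronic energy; in free energy the acetoxymethyl member is the lower.

How often such an estimate holds was counted on some computed cases of the class; for further cases it may hold less often.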